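How does `CCS[Si:2]C.CC[SiH3:8]>>CCS[Si@H:2](C)[SiH2:8]CC` run, bond by bond?

Start with the labels: Si2-Si8 has to form, Si2-H8 has to form, and Si8-H8 has to break. As drawn, from left to right, this step is an insertion of a silylene into the Si-H bond of a hydrosilane. The silylene in this step bears a group bonded through sulfur on its silicon. Partner A is `CCS[Si:2]C`, which bears Si2, and partner B is `CC[SiH3:8]`, which bears H8 and Si8. Reading the drawing, Si2 carries a methyl group and the sulfur-bound ethyl group, while Si8 carries an ethyl group and two hydrogens beside H8. In the product Si2 carries the methyl group, the sulfur, Si8 and the former H8.

That leaves some questions. How far apart are these atoms at the saddle point? Which partner hands electrons to which? How high is the climb, and where does the step end?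

The optimised transition state has Si2-Si8 at 2.45 Å and Si2-H8 at 1.68 Å and Si8-H8 at 1.73 Å at the transition state, and it carries a single imaginary frequency of 331i cm-1. The ends of the path have Si8-H8 measuring 1.51 Å at the reactant end of the path, Si2-Si8 measuring 2.36 Å at the product end of the path and Si2-H8 measuring 1.49 Å.

How far has each bond come? Here the bond orders are of Wiberg's kind, in the IAO basis and the charges are IAO charges, at B3LYP-D3(BJ)/def2-SVP. On average the three forming and breaking bonds stand at 57% of their change in bond order at the transition state, and this is a central transition state. Along the path the bonds change in one stage.

Now the electrons. In the calculation, partner B has given up 0.13 e of charge at the transition state, and partner A has taken up 0.13 e of charge at the transition state.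

What does it cost to bend the two molecules into that shape, and what comes back? Energies enter the story here, and unless the sentence names something else, read every energy as electronic energy at ωB97M-V/def2-TZVP on geometries from B3LYP-D3(BJ)/def2-SVP in the gas phase and every barrier as measured from the separated molecules. Splitting the climb into those parts, the 14.3 kcal/mol of electronic energy to distort partner A, the 18.6 kcal/mol of electronic energy to distort partner B and the electronic interaction energy of -26.4 kcal/mol between them add up to the barrier of 6.5 kcal/mol in electronic energy above the separated molecules at B3LYP-D3(BJ)/def2-SVP in the gas phase.

For the height of the step itself, the calculation gives a barrier that comes to 6.9 kcal/mol above the separated molecules, in electronic energy at ωB97M-V/def2-TZVP//B3LYP-D3(BJ)/def2-SVP in the gas phase. It ends with a reaction energy of -37.4 kcal/mol between the separate, relaxed molecules of the two sides, in electronic energy at ωB97M-V/def2-TZVP//B3LYP-D3(BJ)/def2-SVP in the gas phase.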